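Could you take me along the path of this reaction, `FC(F)(F)c1cccc(/[CH:8]=[CH:7]/[CH2:3][B:1](Cl)Cl)c1>>FC(F)(F)c1cccc([C@@H:8]([CH:7]=[CH2:3])[B:1](Cl)Cl)c1`?

Gladly, and let us take it slowly, beginning at the reactant end with `FC(F)(F)c1cccc(/[CH:8]=[CH:7]/[CH2:3][B:1](Cl)Cl)c1`. Read it atom by atom. B1 carries two chlorine atoms and one carbon, the methylene carbon C3. C3 is joined to C7, and C7 is double-bonded to C8. C8 in turn carries a hydrogen and the benzene ring, and that ring has a trifluoromethyl group meta to the chain.

Now read the other side, `[CH2:3]=[CH:7][C@@H:8]([B:1](Cl)Cl)c1cccc(C(F)(F)F)c1`. The same atoms are all there, so the two sides are isomers. B1 still carries its two chlorine atoms, but its carbon is now C8. C3 and C7 make up a terminal vinyl group. C8 bears four different groups and is a stereocentre as drawn. The benzene ring and the trifluoromethyl group stand unchanged.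

Between the two sides, B1-C8 forms and B1-C3 breaks. C7-C8 drops to a single bond, and C3-C7 rises to a double bond.

As drawn, from left to right, this step is a 1,3-borotropic shift of an allylboron compound.

So far we have only read the drawings. For the path itself we need the calculation, and two conventions come with it. Energies are given in electronic energy at B3LYP-D3(BJ)/def2-SVP in the gas phase, unless something else is named, and a barrier is counted from the minimum at the reactant end of the path. By bond order is meant the Wiberg bond order in the IAO basis, by charge the IAO charge.

Along the path the bonds change in one stage. Keep your eye on B1 and the two carbons C3 and C8. At 25% of the stretch of the path in which the bonds change the electronic energy at B3LYP-D3(BJ)/def2-SVP in the gas phase is 15.3 kcal/mol above the minimum at the reactant end of the path, with B1-C8 at 2.31 Å (bond order 0.20), B1-C3 at 1.59 Å (0.90).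

Where does the transition state lie? The transition state comes at 57% of the stretch of the path in which the bonds change.

How far have the two bonds come at that point? The two forming and breaking bonds have made 56% of their change in bond order at the transition state, on average: by that measure (under 40% early, over 60% late) it is central; where it lies on the way, in per cent of the stretch, is another measure.

How high does the energy stand there? The calculation gives a barrier in electronic energy above the minimum at the reactant end of the path at B3LYP-D3(BJ)/def2-SVP in the gas phase that comes to 26.1 kcal/mol. Beside it stands a barrier in electronic energy above the minimum at the reactant end of the path at ωB97M-V/def2-TZVP//B3LYP-D3(BJ)/def2-SVP in the gas phase that comes to 22.6 kcal/mol.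

Now look again at B1-C8 and B1-C3, beyond the transition state. At 73% of the stretch of the path in which the bonds change the electronic energy at B3LYP-D3(BJ)/def2-SVP in the gas phase is 22.4 kcal/mol above the minimum at the reactant end of the path, with B1-C8 at 1.63 Å (bond order 0.81), B1-C3 at 2.20 Å (0.28). At 73% of that stretch the path is not yet at its end: the energy there lies 16.2 kcal/mol above the minimum at the product end of the path. The step has a reaction energy in electronic energy between the minima at the two ends of the path at B3LYP-D3(BJ)/def2-SVP in the gas phase that comes to 6.2 kcal/mol.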